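The bonds at stake in `C[C:5]1([C:3](=O)O)NN[C:2](=O)[O:7]1>>C[C:5](NN[C:2](=O)[C:3](=O)O)=[O:7]` are C3-C2, which has to be made, and C3-C5 and C2-O7, which have to be broken. What changes in this step is this: a carbon-carbon bond forms, a carbon-carbon bond breaks, a carbon-oxygen bond breaks and a carbon-oxygen single bond becomes a double bond; the class of this step holds steps that start from one molecule, taken from two public data sets and computed anew, that share one pattern of such changes with it. The class takes in which changing bonds share an atom and leaves out all else in a structure; in size the members go up to 10 non-hydrogen atoms.

The reactant is a saturated five-membered ring made up of C5, two adjacent nitrogen atoms, C2 and O7, and each nitrogen carries one hydrogen. C5 is a ring carbon with four non-hydrogen neighbours: O7, a ring nitrogen, a methyl group and C3. C3 is the carbon of a carboxylic acid group, with one doubly bonded oxygen and one hydroxyl oxygen, and its only link to the ring is C3-C5. C2 is a ring carbonyl carbon flanked by O7 and the other ring nitrogen, and these atoms make up a cyclic carbamate. O7 is the only oxygen in the ring, and its two neighbours are C2 and C5. In the step, C3 exchanges C5 for C2 as its carbon partner, and O7 gives up C2 and keeps C5 alone. At the saddle point the reacting atoms C2, C3, C5 and O7 form a ring of four atoms. The product `C[C:5](=[O:7])NN[C:2](=O)[C:3](=O)O` is an open chain. C5-O7 rises to a double bond, which leaves C5, with its methyl group and one nitrogen, as the carbonyl carbon of an acetyl group. C2 now bears its carbonyl oxygen, the other nitrogen and C3, and the adjacent carbons C2 and C3 form an oxalic acid monoamide unit.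

Gas phase, electronic energies, barriers from the minimum at the reactant end of the path; the geometries come from B3LYP-D3(BJ)/def2-SVP. At M06-2X/def2-TZVP this step's barrier is 74.7 kcal/mol, at ωB97M-V/def2-TZVP 73.5 kcal/mol: a move by -1.2 kcal/mol. In its class, 107 steps computed alike, the same change comes to -1.2 kcal/mol in the median and to between -2.2 kcal/mol and 0.0 kcal/mol in eight of ten: this step lies inside that span. For a next step of this class computed alike, add the class's median to its barrier at M06-2X/def2-TZVP and allow 1.2 kcal/mol either way for the barrier at ωB97M-V/def2-TZVP: eight of ten or more of the counted steps lay inside. Taken as it is, this step's barrier at M06-2X/def2-TZVP misses the one at ωB97M-V/def2-TZVP by 1.2 kcal/mol; once the median is added the distance is 0.0 kcal/mol (the sum: 73.5 kcal/mol): within the allowance. The 107 steps counted include this step.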